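In `O/[N:6]=[CH:1]/[C:3](=[O:5])[NH2:9]>>O[N:6]([CH:1]=[C:3]=[O:5])[NH2:9]`, a hydroxyl group sits on N6, a single hydrogen on C1, and C3 carries both the carbonyl oxygen O5 and the amino group N9. In this step a nitrogen-nitrogen bond forms, a carbon-nitrogen bond breaks, a carbon-carbon single bond becomes a double bond and a carbon-nitrogen double bond becomes a single bond; the steps of its class, steps that start from one molecule, taken from a public data set and computed anew, all share this pattern of bonds between the same elements. The sorting looks at the changing bonds and at which of them share an atom, at nothing beyond in the molecule; the members hold up to 9 non-hydrogen atoms.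

The reactant is an oxime whose carbon C1 is joined directly to the carbonyl carbon C3 of a primary amide. As drawn, N6 and N9 are linked through C1 and C3 alone. C3-N9 breaks, and N9 passes to N6, where N9-N6 forms as a new bond. C3-C1 rises to a double bond, and C1-N6 drops to a single bond. At the saddle point N6, C1, C3 and N9 form a ring of four atoms, with O5 outside it. The product is a ketene, with two double bonds at C3, one to C1 and one to O5. In it C1 bears a hydrogen and N6, and N6 bears C1, the hydroxyl group and the amino group N9, joined to it by a nitrogen-nitrogen single bond.

Gas phase, electronic energies, barriers from the minimum at the reactant end of the path; the geometries come from B3LYP-D3(BJ)/def2-SVP. This step's barrier reads 81.5 kcal/mol at B3LYP/def2-SVP and 81.2 kcal/mol at B3LYP-D3(BJ)/def2-SVP, a move by -0.3 kcal/mol. In its class, 67 steps computed alike, the same change comes to -0.4 kcal/mol in the median and to between -1.0 kcal/mol and 0.0 kcal/mol in eight of ten: this step lies inside that span. A small median move, -0.4 kcal/mol: the allowance is what to mind; what carries over to a next step computed alike is the barrier at B3LYP/def2-SVP plus the class's median, with an allowance of 0.6 kcal/mol, as an estimate of the barrier at B3LYP-D3(BJ)/def2-SVP: of the steps counted, eight of ten or more bear that out. Taken as it is, this step's barrier at B3LYP/def2-SVP misses the one at B3LYP-D3(BJ)/def2-SVP by 0.3 kcal/mol; with the median added it reads 81.1 kcal/mol and misses by 0.1 kcal/mol: within the allowance. This step belongs to the 67 steps counted.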